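`CC(C)C[C@H]1C[C@@:4]2(C)[N:3]=[CH:9][C@@H:6]1[N:8]=[N:2]2`

Let me start with what sits on the reacting atoms. C4 carries a methyl group. It is bonded to N3 and to N2, and a ring methylene links it onward. C6 carries one hydrogen. It is bonded to C9 and to N8, and the ring carbon next to it bears a branched alkyl chain. N2 and N8 are joined by a double bond, and that pair bridges C4 and C6. N3 and C9 are joined by a double bond too.

I write the step down: `CC(C)C[C@H]1C[C@@:4]2(C)[N:3]=[CH:9][C@@H:6]1[N:8]=[N:2]2>>CC(C)C[C@H]1C[C:4](C)=[N:3][CH:9]=[CH:6]1.[N:8]#[N:2]`. As drawn, from left to right, this step is a retro-Diels-Alder loss of dinitrogen from the bicyclic adduct of an azine and an alkene.

Now I count. Two bonds break: C4-N2 and N8-C6. N2-N8 rises to the triple bond of dinitrogen. C4-N3 rises to a double bond. C6-C9 rises to a double bond. C9-N3 drops to a single bond.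

I take the blind forecast next. The forecaster reasoned that the two carbon-nitrogen bonds would stretch before the nitrogen triple bond was fully formed. It concluded that this stretching would need activation. The forecaster argued that the methyl group and the lone pair of N3 would stabilise character developing at C4. It expected only the forming double bond to C9 to help at C6. It concluded that C4-N2 should stretch ahead of N8-C6. The forecaster expected a central transition state, since the large driving force should keep it from being late and the stiff bicycle should keep it from being very early. The forecaster pictured one continuous motion through a single saddle point, so one stage should result.

Now I go to the calculation. Unless something else is named, an energy here is an electronic energy at B3LYP-D3(BJ)/def2-SVP in the gas phase, and a barrier is counted from the minimum at the reactant end of the path. Charges are IAO charges and bond orders are Wiberg bond orders in the IAO basis.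

Where does the transition state lie? The transition state lies at 27% of the stretch of the path in which the bonds change. C4-N2 and N8-C6 are the bonds I watch. 27% into the stretch of the path in which the bonds change, the electronic energy at B3LYP-D3(BJ)/def2-SVP in the gas phase stands at 7.3 kcal/mol above the minimum at the reactant end of the path; C4-N2 is 1.81 Å long (bond order 0.56), N8-C6 is 1.83 Å long (0.57).

How high is the climb? The calculation gives a 10.8 kcal/mol barrier in electronic energy above the minimum at the reactant end of the path at ωB97M-V/def2-TZVP//B3LYP-D3(BJ)/def2-SVP in the gas phase. Right beside it stands a 7.3 kcal/mol barrier in electronic energy above the minimum at the reactant end of the path at B3LYP-D3(BJ)/def2-SVP in the gas phase. The blind forecast of 32.0 kcal/mol for the barrier in electronic energy above the minimum at the reactant end of the path at B3LYP-D3(BJ)/def2-SVP in the gas phase lies 24.7 kcal/mol over the calculated value.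

Do the two bonds change together or one after the other? The blind forecast that C4-N2 would change before N8-C6 along the path does not hold: along the path N8-C6 and C4-N2 change together. At the transition state, N8-C6 and C4-N2 are about equally far along.

Turning to the position of the transition state, the blind forecast that the transition state would be central does not hold: the two breaking bonds have made 39% of their change in bond order at the transition state, on average: by that measure (under 40% early, over 60% late) it is early; where it lies on the way, in per cent of the stretch, is another measure. The blind forecast that the path would run in one stage holds: along the path the bonds change in one stage.

Further along the path I stay with C4-N2 and N8-C6. 76% into the stretch of the path in which the bonds change, the electronic energy at B3LYP-D3(BJ)/def2-SVP in the gas phase stands at 13.1 kcal/mol below the minimum at the reactant end of the path; C4-N2 is 2.29 Å long (bond order 0.10), N8-C6 is 2.32 Å long (0.11). At 76% of that stretch the path is not yet at its end: the energy there lies 21.0 kcal/mol above the minimum at the product end of the path. The full step carries a -34.1 kcal/mol reaction energy in electronic energy between the minima at the two ends of the path at B3LYP-D3(BJ)/def2-SVP in the gas phase.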